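How high is the barrier of this step, `O=[C:8]=[C:5](F)F.CC(=O)[C:4]#[C:6]C(F)(F)F>>CC(=O)[C:4]1=[C:6](C(F)(F)F)[C:5](F)(F)[C:8]1=O`, and does that number stay put when the level of theory is changed?

Start with the bonds. Two have to be made, C5-C6 and C8-C4, and none has to break outright. C5-C8, drawn double in the ketene, drops to a single bond, and C4-C6, drawn triple in the alkyne, drops to a double bond. C5 carries its two fluorines throughout, and C8 keeps its oxygen. The acetyl group stays on C4 and the trifluoromethyl group stays on C6. Walk around the product from C4 to C6, on to C5, on to C8 and back to C4, and you see that a ring of four carbons closes.

As drawn, from left to right, this step is a [2+2] cycloaddition of a ketene with an alkyne to a cyclobutenone.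

Three questions are open now. How high is the saddle point on the way to that ring? How much energy separates the two sides of the drawing? And if the structures stay as they are and only the level changes, what becomes of those numbers?

The saddle point and the minima on both sides were optimised at B3LYP-D3(BJ)/def2-SVP. Each of the other levels is a single point on those structures.

Unless the sentence names something else, read every energy as electronic energy at B3LYP-D3(BJ)/def2-SVP in the gas phase and every barrier as measured from the separated molecules.

For the step as drawn, the calculation gives a barrier of 5.9 kcal/mol at B3LYP-D3(BJ)/def2-SVP in the gas phase, in electronic energy, above the separated molecules. Across the whole change from the ketene and the alkyne to the cyclobutenone, it gives a -73.1 kcal/mol reaction energy at B3LYP-D3(BJ)/def2-SVP in the gas phase, in electronic energy, between the separate, relaxed molecules of the two sides.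

Now take the other levels one at a time, beginning with B3LYP/6-31G(d). Here the step has a barrier of 10.2 kcal/mol at B3LYP/6-31G(d)//B3LYP-D3(BJ)/def2-SVP in the gas phase, in electronic energy, above the separated molecules. The two sides of the drawing are separated by a -68.9 kcal/mol reaction energy at B3LYP/6-31G(d)//B3LYP-D3(BJ)/def2-SVP in the gas phase, in electronic energy, between the separate, relaxed molecules of the two sides. Set this beside the level of the structures: going from B3LYP-D3(BJ)/def2-SVP to B3LYP/6-31G(d)//B3LYP-D3(BJ)/def2-SVP, in electronic energy in the gas phase, raises the barrier, counted from the separated molecules, by 4.3 kcal/mol.

The last single point stands on those same structures. The calculation there yields a barrier of 6.2 kcal/mol at PBE0-D3(BJ)/def2-TZVP//B3LYP-D3(BJ)/def2-SVP in the gas phase, in electronic energy, above the separated molecules. For the two sides of the drawing, the corresponding figure is a -75.8 kcal/mol reaction energy at PBE0-D3(BJ)/def2-TZVP//B3LYP-D3(BJ)/def2-SVP in the gas phase, in electronic energy, between the separate, relaxed molecules of the two sides. Placed beside the level of the structures once more, going from B3LYP-D3(BJ)/def2-SVP to PBE0-D3(BJ)/def2-TZVP//B3LYP-D3(BJ)/def2-SVP, in electronic energy in the gas phase, moves the barrier, counted from the separated molecules, by 0.3 kcal/mol: the two values count as about the same.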